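`C/[N+:2]([CH2-:1])=[CH:8]/[C:4](C)=O.CO[CH:9]=[CH2:6]`

What does an acetyl group on C8 do to this cycloaddition, compared with a methyl group in the same place?

Let's begin with what the drawing shows: `C/[N+:2]([CH2-:1])=[CH:8]/[C:4](C)=O.CO[CH:9]=[CH2:6]>>CO[C@@H:9]1[CH2:1][N:2](C)[C@H:8]([C:4](C)=O)[CH2:6]1`. That is the acetyl member. The methyl member starts from `[CH2-:1]/[N+:2](C)=[CH:8]\C` and the same alkene. In both dipoles, C1 is a bare methylene end and N2 carries a methyl group. C8 carries the acetyl group in one member and a methyl group in the other, and that is the one change. On the alkene, C9 carries the methoxy group and C6 is the bare end. C1-C9 and C8-C6 form, so a pyrrolidine ring of five atoms closes. The varied group therefore sits directly on an atom that gains a bond.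

The forecaster reasoned from the structures alone that a methyl group on C8 would leave an electron-rich ylide facing an electron-rich alkene, with frontier orbitals that would match poorly. It reasoned that the acetyl carbonyl would pull density out of the dipole and bring its empty orbital down toward the filled orbital of the alkene. The forecaster expected the acetyl member to have the lower barrier and guessed a size for the gap.

Unless something else is named, barriers are counted from the separated molecules and given in electronic energy, in the gas phase, at ωB97M-V/def2-TZVP//B3LYP-D3(BJ)/def2-SVP. On the order of the two members, the blind forecast that the acetyl member would have the lower barrier does not hold: the barrier in electronic energy above the separated molecules at ωB97M-V/def2-TZVP//B3LYP-D3(BJ)/def2-SVP in the gas phase for the methyl member, 4.7 kcal/mol, is lower than that for the acetyl member, 9.9 kcal/mol. The blind forecast of 3.0 kcal/mol for the gap by which the acetyl member would lie below the other, both barriers taken in electronic energy above the separated molecules at ωB97M-V/def2-TZVP//B3LYP-D3(BJ)/def2-SVP in the gas phase, came out 8.2 kcal/mol too large. In the calculation, the barrier in electronic energy above the separated molecules at ωB97M-V/def2-TZVP//B3LYP-D3(BJ)/def2-SVP in the gas phase of the methyl member lies 5.2 kcal/mol below that of the acetyl member.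

Now let's turn to the two transition states and take them one bond at a time. Charges are IAO charges and bond orders are Wiberg bond orders in the IAO basis, at B3LYP-D3(BJ)/def2-SVP. The group sits on C8. The bond to ask about is C8-C6, with C1-C9 as its partner at the other end of the dipole. C1-C9 is further along than C8-C6 at the transition state of the acetyl member; at the transition state of the methyl member, C8-C6 and C1-C9 are about equally far along. Over the pair, the mean share of their change in bond order that the two forming bonds have made at the transition state of the methyl member, 27%, is smaller than that at the transition state of the acetyl member, 36%, and the transition state is early in both members. As for how evenly the two bonds change, the synchronicity at the transition state of the acetyl member, 0.79, is smaller than that at the transition state of the methyl member, 0.96.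

Look next at where the step ends: the reaction energy in electronic energy between the separate, relaxed molecules of the two sides at ωB97M-V/def2-TZVP//B3LYP-D3(BJ)/def2-SVP in the gas phase for the acetyl member, -53.9 kcal/mol, is higher than that for the methyl member, -67.7 kcal/mol. For comparison, the barrier in electronic energy above the separated molecules at B3LYP-D3(BJ)/def2-SVP in the gas phase for the methyl member, 1.4 kcal/mol, is lower than that for the acetyl member, 5.2 kcal/mol.

Back at the transition states, we can go round the four reacting carbons. On the atom that carries the group, the charge on C8 at the transition state of the acetyl member, -0.16 e, is more negative than that at the transition state of the methyl member, -0.09 e. On its partner in the new bond, the charge on C6 at the transition state of the acetyl member, -0.36 e, and that at the transition state of the methyl member, -0.36 e, are about the same. Across the alkene, the charge on C9 at the transition state of the acetyl member, 0.05 e, is more positive than that at the transition state of the methyl member, 0.02 e. At the other end of the dipole, the charge on C1 at the transition state of the acetyl member, -0.20 e, is more positive than that at the transition state of the methyl member, -0.35 e.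

Which charge at the transition state goes along with the barrier here?

In this pair the lower barrier in electronic energy above the separated molecules at ωB97M-V/def2-TZVP//B3LYP-D3(BJ)/def2-SVP in the gas phase goes with the more negative charge on C1 at the transition state.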